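Bonds to make and break, read off `C/[N:7]=[N+:8](\C)[N-:6]C(=O)C(F)(F)F.C/[CH:1]=[CH:2]/OC(F)(F)F>>C[N:7]1[N:8](C)[N:6](C(=O)C(F)(F)F)[C@H:1](C)[C@H:2]1OC(F)(F)F`: N7-C2 forms, N6-C1 forms, and no atom or group leaves. As drawn, from left to right, this step is a 1,3-dipolar cycloaddition of an azimine to an alkene.

Left side, the azimine `C/[N:7]=[N+:8](\C)[N-:6]C(=O)C(F)(F)F`, a chain of three nitrogens. N7 carries a methyl group and is double-bonded to N8. N8 is the middle nitrogen, with a second methyl group and the formal plus charge. N6 is the other end of the chain, with the formal minus charge and a trifluoroacetyl group, attached through its carbonyl carbon. The alkene `C/[CH:1]=[CH:2]/OC(F)(F)F` is drawn trans: C1 carries a methyl group and one hydrogen, and C2 carries one hydrogen and the oxygen of a trifluoromethoxy group.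

Right side, one molecule, `C[C@@H:1]1[C@@H:2](OC(F)(F)F)[N:7](C)[N:8](C)[N:6]1C(=O)C(F)(F)F`. It is a saturated five-membered ring of three nitrogens and two carbons, and its drawing has no formal charges. N7-N8 drops to a single bond. C2-C1 drops to a single bond. The pairing of the ends is worth noting for later: the methyl-bearing nitrogen N7 ends up on the oxygen-bearing carbon C2, and the acylated nitrogen N6 ends up on the methyl-bearing carbon C1. C1 and C2 are both stereocentres in the product, and the drawing defines the configuration of each.

Both levels are run on one set of geometries, from B3LYP-D3(BJ)/def2-SVP; the comparison is of electronic energies in the gas phase; each reaction energy is taken between the separate, relaxed molecules of the two sides. This step's reaction energy is -39.6 kcal/mol at B3LYP/def2-SVP and -50.2 kcal/mol at B3LYP-D3(BJ)/def2-SVP: the reaction energy shifts by -10.6 kcal/mol. Over 232 counted steps of this class, the median shift is -9.4 kcal/mol, with eight of ten between -10.9 kcal/mol and -7.8 kcal/mol; this step is among those counted and lies inside that span. Given a further step of the class, take 9.4 kcal/mol off its reaction energy at B3LYP/def2-SVP to estimate the one at B3LYP-D3(BJ)/def2-SVP; the margin is 1.6 kcal/mol, as far as that span reaches from the median; that margin is on the change of level alone. Worked on this step, -39.6 kcal/mol less 9.4 kcal/mol makes -49.0 kcal/mol; the value computed at B3LYP-D3(BJ)/def2-SVP is -50.2 kcal/mol; the difference, 1.2 kcal/mol, is inside the margin.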